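The structure under discussion is this one: `[N:7]1([CH2:2]c2ccc(Cl)cc2F)[CH2:5][CH2:3][CH:8]([NH:4][C@H]2[C@@]3(CC[C@H](C2)C3(C)C)C)[CH2:1][CH2:6]1`. At one end stands a bridged bicyclic carbon cage, with a pair of methyl groups on its bridge and another methyl on the bridgehead beside the carbon that carries N4. N4, a secondary amine nitrogen, links that cage to C8. C8 belongs to a saturated ring, C8-C1-C6-N7-C5-C3, which closes back on C8. From N7 the methylene C2 leads to a benzene ring with fluorine ortho and chlorine para to that methylene. The moving part is the nitrogen ring, C3-C5-N7-C6-C1-C8, with the cage and the benzene ring outside it. The motion is a piperidine ring leaving its chair. In the chair, C2 on N7 is equatorial and N4 on C8 is axial. The path starts from this chair, which need not be the lower one. The ring begins as a chair and finishes as a boat-like form. The source of both energies and geometries is the neural network potential OrbMol v2.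

The forecaster began from the ordinary cost of taking such an amine ring out of its chair, judged slightly below that of cyclohexane, since the bonds at N7 were shorter and N7 had no axial hydrogen. This start was then recognised as not the best chair: the cage on N4 sat axial on C8 and pressed against the axial hydrogens at C5 and C6, and the methyl groups beside N4 made this worse, although rotation about the nitrogen link gave some relief. Leaving the chair relieved those contacts, so the forecaster placed the end below the usual value. The benzyl group on N7 was taken to stay roughly pseudo-equatorial, with N7 able to flatten or invert cheaply, and the halogenated ring was treated as a remote spectator. A boat-like shape also brought C8 and N7 across the ring towards each other, which in the forecaster's view let the hydrogen on N4 reach the lone pair of N7 in a weak internal hydrogen bond, favouring the end and mildly helping the late path. The barrier was judged to fall less than the end energy, because the transition state kept much of its torsional strain.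

The measure is gas-phase electronic energy, from the first minimum. The calculation finds a barrier of 12.4 kcal/mol. The barrier is that of a single initial conformer. The second minimum sits 8.1 kcal/mol above the first, and the same path carries a barrier of 4.3 kcal/mol for the way back. The potential was fitted to ωB97M-V in def2-TZVPD. The total of the bond angles around N7 moves from about 330° through 347° at the saddle point to about 340°. At the saddle point the total pucker of the ring comes to 0.59 Å; it is 0.58 Å in the chair and 0.72 Å in the boat-like form. Set beside the forecast, the guess for the barrier, 9.5 kcal/mol, came out 2.9 kcal/mol too low, and the guess for end minus start, 3.5 kcal/mol, turned out 4.6 kcal/mol too low. The step ends before the opposite chair, which was not computed.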